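`O=[c:1]1[o:2][n:7][c:6](-[c:3]2ccc(-c3ccc(Br)cc3)s2)[o:4]1`

I start with what sits where. The ring carbon C6 carries a thiophene through its carbon C3. The sulfur stands next to C3, and the other carbon beside sulfur bears a bromophenyl group. N7 sits between C6 and O2 in a five-membered ring. That ring closes through O4 and the carbonyl carbon C1. The step as drawn: `O=[c:1]1[o:2][n:7][c:6](-[c:3]2ccc(-c3ccc(Br)cc3)s2)[o:4]1>>O=[C:1]=[O:2].Brc1ccc(-c2cc[c:3]([N:7]=[C:6]=[O:4])s2)cc1`. C3-C6 breaks, N7-O2 breaks and C1-O4 breaks. C3-N7 forms. C6-O4 rises to a double bond, and so does O2-C1. The step drawn here, read from left to right, is a loss of carbon dioxide from a dioxazolone to an isocyanate (the Lossen type).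

What should it cost? The forecaster pictured the thienyl group sliding from C6 to N7 as N7-O2 stretched. It reasoned that an electron-rich thienyl group should migrate readily. It thought that the weak nitrogen-oxygen bond and three bonds breaking at once should still work against that ease, but it was mistaken about the nitrogen-oxygen bond, whose weakness makes the step easier. The forecaster argued that losing a ring with a weak nitrogen-oxygen bond should pay off in carbon dioxide and a conjugated isocyanate.

Now I need a number. Unless something else is named, barriers are counted from the reactant at its lowest located minimum and given in electronic energy, in the gas phase, at ωB97M-V/def2-TZVP//B3LYP-D3(BJ)/def2-SVP. The step faces a barrier that comes to 44.2 kcal/mol above the reactant at its lowest located minimum, in electronic energy at ωB97M-V/def2-TZVP//B3LYP-D3(BJ)/def2-SVP in the gas phase. The blind forecast of 32.0 kcal/mol for the barrier in electronic energy above the reactant at its lowest located minimum at ωB97M-V/def2-TZVP//B3LYP-D3(BJ)/def2-SVP in the gas phase lies 12.2 kcal/mol under the calculated value.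

Next I change the kind of energy, and the saddle point stays put. Zero-point energy is the vibrational energy a molecule keeps even in its lowest state. With that term the step shows a barrier that comes to 41.2 kcal/mol above the reactant at its lowest located minimum, in electronic energy with zero-point energy at ωB97M-V/def2-TZVP//B3LYP-D3(BJ)/def2-SVP in the gas phase. Enthalpy brings a barrier that comes to 41.9 kcal/mol above the reactant at its lowest located minimum, in enthalpy at ωB97M-V/def2-TZVP//B3LYP-D3(BJ)/def2-SVP in the gas phase. Free energy brings a barrier that comes to 40.2 kcal/mol above the reactant at its lowest located minimum, in free energy (harmonic, 1 atm) at ωB97M-V/def2-TZVP//B3LYP-D3(BJ)/def2-SVP in the gas phase. The low modes get their own treatment in a barrier that comes to 40.5 kcal/mol above the reactant at its lowest located minimum, in free energy (low modes after Grimme, 1 atm) at ωB97M-V/def2-TZVP//B3LYP-D3(BJ)/def2-SVP in the gas phase. The standard state is the last switch, and it leaves me a barrier that comes to 40.2 kcal/mol above the reactant at its lowest located minimum, in free energy (harmonic, 1 M) at ωB97M-V/def2-TZVP//B3LYP-D3(BJ)/def2-SVP in the gas phase. With the low modes treated the same way, I have a barrier that comes to 40.5 kcal/mol above the reactant at its lowest located minimum, in free energy (low modes after Grimme, 1 M) at ωB97M-V/def2-TZVP//B3LYP-D3(BJ)/def2-SVP in the gas phase.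

Now I keep the structures and change the level. One set of structures, the saddle point and the minima on both sides as optimised at B3LYP-D3(BJ)/def2-SVP, gives a barrier in electronic energy above the reactant at its lowest located minimum in the gas phase of 40.4 kcal/mol at B3LYP-D3(BJ)/def2-SVP, 39.6 kcal/mol at B3LYP/6-31G(d), 39.3 kcal/mol at B3LYP-D3(BJ)/6-31G(d), 36.4 kcal/mol at B3LYP-D3(BJ)/def2-TZVP and 44.2 kcal/mol at ωB97M-V/def2-TZVP. I set each one against the geometry's own level. With B3LYP-D3(BJ)/def2-SVP as the reference, B3LYP/6-31G(d)//B3LYP-D3(BJ)/def2-SVP moves the barrier, counted from the reactant at its lowest located minimum, by no more than 0.8 kcal/mol, in electronic energy in the gas phase: the two values count as about the same. Next, with B3LYP-D3(BJ)/def2-SVP as the reference, B3LYP-D3(BJ)/6-31G(d)//B3LYP-D3(BJ)/def2-SVP gives a barrier, counted from the reactant at its lowest located minimum, that is 1.1 kcal/mol lower, in electronic energy in the gas phase. Then, with B3LYP-D3(BJ)/def2-SVP as the reference, B3LYP-D3(BJ)/def2-TZVP//B3LYP-D3(BJ)/def2-SVP gives a barrier, counted from the reactant at its lowest located minimum, that is 4.0 kcal/mol lower, in electronic energy in the gas phase.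

Where does the step lead? I end the path with a -38.7 kcal/mol reaction energy between the minima at the two ends of the path, in electronic energy at ωB97M-V/def2-TZVP//B3LYP-D3(BJ)/def2-SVP in the gas phase. The geometry's own level has a -44.0 kcal/mol reaction energy between the minima at the two ends of the path, in electronic energy at B3LYP-D3(BJ)/def2-SVP in the gas phase. The separate molecules have a -35.7 kcal/mol reaction energy between the separate, relaxed molecules of the two sides, in electronic energy at ωB97M-V/def2-TZVP//B3LYP-D3(BJ)/def2-SVP in the gas phase. The blind forecast of -46.0 kcal/mol for the reaction energy in electronic energy between the separate, relaxed molecules of the two sides at ωB97M-V/def2-TZVP//B3LYP-D3(BJ)/def2-SVP in the gas phase lies 10.3 kcal/mol under the calculated value.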